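`[H]/N=C\[CH:1](O)/[C-:5]=[O+:9]\[H]`

Two bonds carry this step: C5-H1 forms and C1-H1 breaks. The hydrogen H1 leaves C1 and ends on the neighbouring carbon C5.

The reactant is `[H]/N=C\[CH:1](O)/[C-:5]=[O+:9]\[H]`. In it C1 bears a hydroxyl group, the hydrogen H1, the imine arm and the carbon C5. As drawn, C5 has a negative formal charge and is doubly bonded to O9, which has a positive formal charge and its own hydrogen. The product is `[H]/N=C\[C:1](O)=[CH:5]/[OH:9]`. Here the former H1 stands on C5, both formal charges are gone, and O9 is the oxygen of a plain hydroxyl group.

The drawn structures show two further changes. C1-C5 rises to a double bond. C5-O9 drops to a single bond. All four changes belong to the same step, and the whole of it is `[H]/N=C\[CH:1](O)/[C-:5]=[O+:9]\[H]>>[H]/N=C\[C:1](O)=[CH:5]/[OH:9]`.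

What does the arrangement of the reacting atoms look like at the top? H1 travels between two carbons that are themselves joined, so C1, C5 and H1 close a ring of three atoms at the transition state.

That leaves several things open. How does the path run? Where on it does the transition state lie? How long are the two bonds to H1 there, and how high is the climb?

Two conventions are needed to read what comes next. On the bonds, by bond order is meant the Wiberg bond order in the IAO basis, by charge the IAO charge. On the energies, barriers are counted from the minimum at the reactant end of the path; unless something else is named they are given in electronic energy, in the gas phase, at B3LYP-D3(BJ)/def2-SVP.

On the course of the path, the path runs in one stage.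

Now to the reactant end of it. The thing to look at is H1 between its two carbons: its distance to C1, which holds it, and its distance to C5, which is to receive it. In the calculation, at 5% of the stretch of the path in which the bonds change the electronic energy at B3LYP-D3(BJ)/def2-SVP in the gas phase is 6.0 kcal/mol above the minimum at the reactant end of the path, with C5-H1 at 1.90 Å (bond order 0.06), C1-H1 at 1.14 Å (0.82).

Next, where is the top? According to the computed path, the transition state lies at 58% of the stretch of the path in which the bonds change. As for its character, judged by how far the bond changes have come, the transition state is central.

What do the two bonds to H1 look like at that place? The same two distances and the same two bond orders are the ones to read. There, at 58% of the stretch of the path in which the bonds change the electronic energy at B3LYP-D3(BJ)/def2-SVP in the gas phase is 18.4 kcal/mol above the minimum at the reactant end of the path, with C5-H1 at 1.35 Å (bond order 0.43), C1-H1 at 1.34 Å (0.44).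

Where does each of the two bonds pass the midpoint of its own change? For the bond that breaks, C1-H1 reaches half of its change at 58% of the stretch of the path in which the bonds change. For the bond that forms, C5-H1 reaches half of its change at 61% of that stretch.

How high, then, is the barrier of the hydrogen shift? The optimised path has a barrier of 18.4 kcal/mol in electronic energy above the minimum at the reactant end of the path at B3LYP-D3(BJ)/def2-SVP in the gas phase. Single points on the same geometries yield a barrier of 19.8 kcal/mol in electronic energy above the minimum at the reactant end of the path at ωB97M-V/def2-TZVP//B3LYP-D3(BJ)/def2-SVP in the gas phase.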